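The bonds that form and break are read off this step: `[Pd:3]<-1(<-[C:6]2N(C)C(=C(C)N2C)C)([c:4]2nc(/C=C(\C#N)C(=O)N[C@H](c3cccc(c3)OC)C)ccc2)([Br:2])<-[CH2:1]=[CH:5]1C(=O)OC>>[Pd:3]<-12(<-[c:4]3(nc(/C=C(/C(=O)N[C@@H](C)c4cc(ccc4)OC)C#N)cc[cH]31)[CH2:1][C@H:5]2C(OC)=O)([Br:2])<-[C:6]1N(C)C(C)=C(N1C)C`. In the drawing C4-C1 forms while Pd3-C1 breaks and Pd3-C4 loosens. The step is the shift of an aryl carbon from palladium to a bound alkene. An arrow shows a ligand atom that lends electrons to the metal, and arrows from neighbouring carbons stand together for one side-on hold. A neural network potential named OrbMol v2 yielded energies and coordinates.

An exam answer next names what sits on the metal. In the starting complex Pd3 holds a tetramethyl imidazolylidene carbene and bromide. The alkene on Pd3 joins C1, a methylene end, to C5, which carries a methyl ester. C4 belongs to a pyridine ring and is bonded to the ring nitrogen. The other carbon beside that nitrogen carries the side chain, an alkene with a cyano group and an amide whose nitrogen holds a methoxyphenyl ethyl group. In the end form, C1 is a methylene between C4 and C5, and C5 stays bonded to Pd3 beside its ester.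

The drawing leaves some questions open. Which atoms lie opposite each other on Pd3? On Pd3, C4 lies opposite Br2 at the start and C5 opposite C6 at the end, and no rearranged form was examined. How does the alkene lie at the start? The alkene starts in the plane of the other ligands, so no turn from an upright form is in the barrier. How does the ring that moved stay on the metal? At the end the ring that moved is held side-on by Pd3, through C4 and a neighbouring carbon, drawn as two arrows.

The shape comes next, starting with the bond being made. C4-C1 moves from 2.68 Å before the step to 1.93 Å at the saddle point and to 1.51 Å after the step. C5-C1 comes to 1.43 Å at the transition state, against 1.36 Å before the step and 1.53 Å after the step. The bonds to the metal follow. Pd3-C4 moves from 2.02 Å before the step to 2.08 Å in the transition state. Pd3-C1 is 2.29 Å before the step, 2.25 Å at the transition state and 2.65 Å after the step. At the transition state Pd3-C5 is 2.10 Å, after the step 2.08 Å. Pd3-C6 is 2.04 Å at the saddle point, against 1.99 Å before the step and 2.07 Å after the step. The angle C4-Pd3-C5 passes from 111° before the step to 90° in the transition state.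

OrbMol v2 was fitted to ωB97M-V/def2-TZVPD, and a small network taught at this level on like steps corrected the electronic energies. Pd3-Br2 passes from 2.54 Å through 2.46 Å at the saddle point to 2.43 Å. How far does the energy climb, and where does the step end? Gas-phase electronic energy is meant, measured from the starting form. The path crosses a saddle point 15.2 kcal/mol above the start. The barrier rests on a single starting conformer. The end lies 5.2 kcal/mol below the start. That end form faces 20.4 kcal/mol for the reverse step.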